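`COc1cccc([S@@:4](=[O:6])[S:8][CH3:1])c1`

A methyl group sits on S8, while S4 bears O6 and a benzene ring with a methoxy group meta to the ring carbon attached to S4, as drawn in the reaction `COc1cccc([S@@:4](=[O:6])[S:8][CH3:1])c1>>COc1cccc([S:4][OH:6])c1.[S:8]=[CH2:1]`. The step drawn here, read from left to right, is a syn elimination of a thiosulfinate over five centres, giving a thiocarbonyl compound and a sulfenic acid. On the left stands a single molecule, in which S4 has three neighbours: the ring carbon, O6 and S8. S4 is drawn as a stereocentre with a defined configuration. S8 has two neighbours, S4 and C1, and C1 is a methyl carbon carrying H1 and two further hydrogens. On the right stand two molecules. One is the aryl sulfenic acid, in which S4 has the ring carbon and O6 as its neighbours and O6 carries the former H1. The other is thioformaldehyde, built from S8 and C1, with C1 now a methylene end. H1 passes from C1 to O6: H1-C1 breaks and H1-O6 is the new bond. S8-S4 breaks as well, and C1-S8 rises to a double bond. At the right, S4 carries no stereodescriptor. The sulfur-oxygen bond of the sulfinyl group is drawn double on the left and single on the right. The geometries come from B3LYP-D3(BJ)/def2-SVP and stay the same at both levels; electronic energies in the gas phase are used throughout; by reaction energy is meant the difference between the separate, relaxed molecules of the two sides. This step's reaction energy is 21.4 kcal/mol at B3LYP-D3(BJ)/def2-SVP and 26.8 kcal/mol at ωB97M-V/def2-TZVP, a shift of +5.4 kcal/mol. For this class (83 counted steps), the median shift is +4.9 kcal/mol and eight of ten fall between +2.8 kcal/mol and +6.3 kcal/mol; among those counted, this step lies inside that span. With a further step of this class in hand, its reaction energy at B3LYP-D3(BJ)/def2-SVP plus 4.9 kcal/mol stands for the one at ωB97M-V/def2-TZVP; 2.1 kcal/mol is the margin, as far as that span reaches from the median; such a margin covers the move from one level to the other and says nothing of the error left at the second. For this step the rule yields 21.4 kcal/mol plus 4.9 kcal/mol, that is 26.3 kcal/mol; the calculation at ωB97M-V/def2-TZVP has 26.8 kcal/mol; the two values lie 0.5 kcal/mol apart, inside the margin.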